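`CC[C@H:1]1[CH:2]=[CH:6][CH2:8][N:3]=[N:4]1>>CC/[CH:1]=[CH:2]\[CH:6]=[CH2:8].[N:3]#[N:4]`

`c1cc([C@@H:1]2[CH:2]=[CH:6][CH2:8][N:3]=[N:4]2)co1>>c1cc(/[CH:1]=[CH:2]\[CH:6]=[CH2:8])co1.[N:4]#[N:3]`

One class holds both reactions shown: taken from left to right as drawn, either one is a retro-Diels-Alder loss of dinitrogen from a 3,6-dihydropyridazine to a diene.

Same in both the ethyl member and the 3-furyl member: the left-hand side is one molecule, a six-membered ring with two adjacent nitrogens, and the right-hand side is two molecules, dinitrogen and an open-chain diene. Going round the ring on the left-hand side: C1, C2, C6, C8, N3, N4, with double bonds at C2-C6 and N3-N4. Two bonds break, C1-N4 and C8-N3, so the ring is open on the right-hand side and N3 and N4 have no bond to carbon. N3-N4 rises to a triple bond. C1-C2 rises to a double bond, C6-C8 rises to a double bond, and C2-C6 drops to a single bond. The one changed group sits on C1: an ethyl group in the ethyl member, a 3-furyl group in the 3-furyl member, bonded through position three of the furan ring. On the left-hand side, that puts the group directly on an atom whose bonds change, a ring carbon bonded to N4. On the right-hand side, the group is on C1 again, now one end of the diene, with the methylene end C8 at the other.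

The reaction energies compared are electronic ones, from the single level B3LYP-D3(BJ)/def2-SVP; lower means more negative or less positive, and a lower member is named only where the two differ by more than 1.0 kcal/mol; in the solvent model no structure is relaxed again: reactants and products stand as optimised in the gas phase; either member's reaction energy is a difference between the separate, relaxed molecules of the two sides: right-hand side less left-hand side.

In the gas phase the reaction energy of the ethyl member is -32.1 kcal/mol and that of the 3-furyl member -36.5 kcal/mol; the two differ by 4.4 kcal/mol, with the 3-furyl member the lower.

The ethyl member's reaction energy in a conductor-like polarizable continuum model of toluene amounts to -30.3 kcal/mol, the 3-furyl member's to -35.1 kcal/mol: the 3-furyl member is lower in reaction energy by 4.8 kcal/mol.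

The difference, the 3-furyl member's reaction energy less the ethyl member's, is what a formal exchange would cost or give: the 3-furyl member's reaction forwards together with the ethyl member's backwards.

The step from the gas phase to the conductor-like model of toluene changes the reaction energy of the ethyl member by +1.8 kcal/mol and that of the 3-furyl member by +1.4 kcal/mol; that takes the difference from -4.4 kcal/mol to -4.8 kcal/mol: a change of 0.4 kcal/mol.

The count for this class covers 315 pairs built from 253 reactions: this change of medium shifts a reaction energy by 1.7 kcal/mol and the difference within a pair by 0.2 kcal/mol, median sizes; in eight pairs out of ten the difference changes by at most 0.4 kcal/mol; for the 240 pairs that can be ranked in the gas phase, the ranking in the conductor-like model of toluene is the same in 233, reversed in none and too close to call in 7; that count includes this pair.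

For one more pair from the class, the difference in the conductor-like model of toluene can be put equal to the one in the gas phase, a rule that is off by 0.4 kcal/mol or less eight times out of ten; in 233 of the 240 ranked pairs the lower member stays the same; single reaction energies are shifted at least twice as much, 1.7 kcal/mol against 0.2 kcal/mol in the median; the accuracy of the continuum model is not what these counts test.

This pair's own difference changes by 0.4 kcal/mol between the two settings, within the rule's 0.4 kcal/mol; the ranking is the same both times: the 3-furyl member lies lower in the gas phase and in the conductor-like model of toluene.

How often such an estimate holds was counted on some computed cases of the class; for further cases it may hold less often.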